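`[Rh+2:5]<-1<-2<-3<-4(<-[n:7]5c([NH:6]C(=O)C)c6ccccc6cc5-c5nccc[cH:3]5)(<-[cH-]5[cH]4[cH]3[cH]1[cH]25)[O:2]C(C(C)(C)C)=[O:4]>>[Rh+2:5]<-1<-2<-3<-4<-5(<-[cH]6[cH]5[cH]4[cH]2[cH-]63)(<-[O:2]=C(C(C)(C)C)[OH:4])[c:3]2cccnc2-c2[n:7]1c([NH:6]C(C)=O)c1ccccc1c2`

Begin at the acetyl end of the drawing. The acetyl carbonyl sits on a nitrogen that carries H6, and that nitrogen hangs from an isoquinoline carbon bonded to N7. The isoquinoline's own benzene ring is fused on the far side of that carbon. The other carbon bonded to N7 holds a pyridine ring, and one step around that ring lies C3, with H3 on it. From N7 the walk reaches the metal. The ligands of Rh5 at the start include cyclopentadienyl and pivalate. OrbMol v2 (a neural network potential) provided the energies and geometries. In the drawing O2 is the carboxylate oxygen on the metal, and its partner O4 is the carbonyl oxygen. By the drawing, Rh5-C3 and H3-O4 form, and C3-H3 breaks. What happens here is a metalation of an aromatic carbon by rhodium, with the proton passed to a bound carboxylate. The whole holds a single positive charge in all, and the counterion was left out.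

The drawing leaves the geometry open. How near to the metal does C3 lie before the step begins? At the start C3 is within reach of Rh5, a contact that is not drawn. How far along are the three moving bonds at the summit? Rh5-C3 stands at 2.19 Å in the transition structure, against 2.47 Å in the reactant form and 2.03 Å in the product form. C3-H3 goes from 1.08 Å in the reactant form to 1.28 Å at the transition state. At the saddle point H3-O4 is 1.40 Å, in the product form 0.98 Å. Does H3 travel in line between C3 and O4? The angle C3-H3-O4 measures 166° at the saddle point. What happens to the bonds that stay in place on Rh5? In the reactant form Rh5-N7 is 2.10 Å, at the transition state 2.08 Å, in the product form 2.08 Å. In the reactant form Rh5-O2 is 2.04 Å, at the transition state 2.08 Å, in the product form 2.15 Å. How do the three donor atoms sit around the metal once C3 arrives? The angle N7-Rh5-C3 is 78° at the saddle point and 79° in the product form, and at the transition state the angle O2-Rh5-C3 comes to 101°. Do H6 and O2 stay in contact across the step? H6···O2 is 2.0 Å in the reactant form, 2.1 Å at the transition state and 2.2 Å in the product form.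

The energies come next. OrbMol v2 aims to copy ωB97M-V/def2-TZVPD, and a small network taught at that level on like steps corrected its electronic energies. The electronic energies hold no zero-point energy, while a hydrogen moves in this step. The measure is gas-phase electronic energy, from the first minimum. The step crosses a 7.4 kcal/mol barrier. The path started from one initial conformer. The end lies 10.4 kcal/mol below the start, and the product form then faces a barrier of 17.8 kcal/mol for the way back. Opening the carboxylate chelate comes before this step and is not in the barrier. This is one step of the cycle, from a complex taken as formed.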